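Look at the groups around the reacting atoms in `CC(=O)[N-:8][N+:9](C)=[CH2:6].C/[CH:3]=[CH:5]\CC#N>>CC(=O)[N:8]1[N:9](C)[CH2:6][C@H:3](C)[C@@H:5]1CC#N`. As drawn, from left to right, this step is a 1,3-dipolar cycloaddition of an azomethine imine to an alkene. In the dipole you have three atoms in a row: C6, a methylene end, double-bonded to N9; N9, which carries a methyl group and the formal positive charge; and N8, which carries an acetyl group and the formal negative charge. What about the alkene? It has a cis double bond between C3 and C5, each with one hydrogen. C3 bears a methyl group and C5 a cyanomethyl group, which places the cyano group one carbon away from C5. Which bonds change? Two bonds form, C6-C3 and N8-C5. C6-N9 drops to a single bond, and C3-C5 drops to a single bond. What is new in the product? A neutral five-membered ring closes through N8, N9, C6, C3 and C5, and C3 and C5 are now stereocentres. Barriers from the separated molecules, in electronic energy, in the gas phase, on geometries optimised at B3LYP-D3(BJ)/def2-SVP. The path computed for this step runs through the endo saddle point. This step's barrier is 14.0 kcal/mol at M06-2X/def2-TZVP and 13.9 kcal/mol at ωB97M-V/def2-TZVP: it moves by -0.1 kcal/mol. In its class the 339 steps computed alike have a median move of -0.7 kcal/mol; eight of ten of those steps lie between -1.2 kcal/mol and -0.1 kcal/mol: this step lies at the upper edge of that span. For a next step computed alike, put the ωB97M-V/def2-TZVP barrier at the M06-2X/def2-TZVP barrier plus the class's median, allowance 0.6 kcal/mol: no fewer than eight of ten counted steps lay within the allowance. Left as they are, this step's two barriers are 0.1 kcal/mol apart; the sum with the median, 13.3 kcal/mol, is 0.6 kcal/mol off, within the allowance; for this one step adding the median widens the miss. None of the 339 steps counted is this step.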